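Let us look at what sits around the reacting atoms in `C[Se@:8](=[O:6])[C@:9](C)(Cc1cccnc1)[CH3:7]>>C[Se:8][OH:6].C[C:9](Cc1cccnc1)=[CH2:7]`. Se8 carries a methyl group and the oxygen O6, and it is bonded to C9. C9 is a quaternary carbon: besides selenium it bears a methyl group, the methyl carbon C7 and a methylene that leads to the pyridine ring. H7 is one of the hydrogens on C7. Reading across the arrow, we see that H7-O6 forms, H7-C7 breaks and C9-Se8 breaks, and C7-C9 rises to a double bond while O6-Se8 drops to a single bond. The other product is a small molecule in which selenium keeps its methyl group and O6 now bears the former H7.

The step drawn here, read from left to right, is a selenoxide syn elimination.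

What would we have said with only this drawing on the board? The forecaster pictured a compact cyclic transition state and expected the climb to it to be easy. The forecaster expected positive character to develop at C9 and the alkyl substituents there to stabilize it. The forecaster reasoned that the step would trade a weak C9-Se8 bond and the H7-C7 bond for a strong H7-O6 bond and a new pi bond between C7 and C9. It concluded that the reaction should run downhill in electronic energy.

Before we write any energies, we fix our convention: unless something else is named, an energy here is an electronic energy at ωB97M-V/def2-TZVP on geometries from B3LYP-D3(BJ)/def2-SVP in the gas phase and a barrier is counted from the reactant at its lowest located minimum. Computed for the saddle point, the climb comes out as a barrier of 27.8 kcal/mol at ωB97M-V/def2-TZVP//B3LYP-D3(BJ)/def2-SVP in the gas phase, in electronic energy, above the reactant at its lowest located minimum. On the height of that climb, the blind forecast of 19.0 kcal/mol for the barrier in electronic energy above the reactant at its lowest located minimum at ωB97M-V/def2-TZVP//B3LYP-D3(BJ)/def2-SVP in the gas phase lies 8.8 kcal/mol under the calculated value.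

Now we go through the kinds of energy. Zero-point energy is the vibrational energy that a molecule keeps even in its lowest state. With that term included, the calculation gives a barrier of 24.4 kcal/mol at ωB97M-V/def2-TZVP//B3LYP-D3(BJ)/def2-SVP in the gas phase, in electronic energy with zero-point energy, above the reactant at its lowest located minimum. Moving on from there, we come to a barrier of 24.2 kcal/mol at ωB97M-V/def2-TZVP//B3LYP-D3(BJ)/def2-SVP in the gas phase, in enthalpy, above the reactant at its lowest located minimum. The next stop is a barrier of 24.0 kcal/mol at ωB97M-V/def2-TZVP//B3LYP-D3(BJ)/def2-SVP in the gas phase, in free energy (harmonic, 1 atm), above the reactant at its lowest located minimum. Changing the standard state brings us to a barrier of 24.0 kcal/mol at ωB97M-V/def2-TZVP//B3LYP-D3(BJ)/def2-SVP in the gas phase, in free energy (harmonic, 1 M), above the reactant at its lowest located minimum. Treating the low modes differently, we reach a barrier of 24.3 kcal/mol at ωB97M-V/def2-TZVP//B3LYP-D3(BJ)/def2-SVP in the gas phase, in free energy (low modes after Grimme, 1 atm), above the reactant at its lowest located minimum. With that treatment and the other standard state, we stand at a barrier of 24.3 kcal/mol at ωB97M-V/def2-TZVP//B3LYP-D3(BJ)/def2-SVP in the gas phase, in free energy (low modes after Grimme, 1 M), above the reactant at its lowest located minimum.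

Now the starting point of the count. The minimum at the reactant end of the path is a zero of its own, and counted from it we have a barrier of 24.2 kcal/mol at ωB97M-V/def2-TZVP//B3LYP-D3(BJ)/def2-SVP in the gas phase, in electronic energy, above the minimum at the reactant end of the path.

Where does the step lead? The path ends with a -7.0 kcal/mol reaction energy at ωB97M-V/def2-TZVP//B3LYP-D3(BJ)/def2-SVP in the gas phase, in electronic energy, between the minima at the two ends of the path. We also write down a -9.7 kcal/mol reaction energy at B3LYP-D3(BJ)/def2-SVP in the gas phase, in electronic energy, between the minima at the two ends of the path. Then comes a 3.5 kcal/mol reaction energy at ωB97M-V/def2-TZVP//B3LYP-D3(BJ)/def2-SVP in the gas phase, in electronic energy, between the separate, relaxed molecules of the two sides. The blind forecast of -10.0 kcal/mol for the reaction energy in electronic energy between the separate, relaxed molecules of the two sides at ωB97M-V/def2-TZVP//B3LYP-D3(BJ)/def2-SVP in the gas phase lies 13.5 kcal/mol under the calculated value.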